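Question: for the rearrangement of `[CH2-:8]/[NH+:1]=[C:3](/C)[C@H:2](O)[CH:9](C)C` to `C/C(=C\O)NCC(C)C`, which bonds change, and what does the barrier come to at each of the levels applied to it?

Answer. One bond has to be made and one has to be broken: C9-C8 forms and C9-C2 breaks. The labelled reaction is `C/[C:3](=[NH+:1]/[CH2-:8])[C@H:2](O)[CH:9](C)C>>C/[C:3]([NH:1][CH2:8][CH:9](C)C)=[CH:2]\O`. In the reactant C9 is the central carbon of an isopropyl group and is attached to C2, the carbon that carries the hydroxyl group. C2 is bonded to C3, C3 is drawn with a double bond to N1, and N1 carries a formal positive charge next to the formally negative methylene carbon C8. The isopropyl group therefore leaves C2 and arrives at C8, at the other end of the chain C2, C3, N1, C8. In the product both formal charges are gone. N1 is a neutral amine nitrogen between C3 and C8, C3-N1 drops to a single bond, and C3-C2 rises to a double bond, with the hydroxyl group still on C2.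

The structures tell which atoms move. They leave open how high the saddle point of this shift lies above the reactant, what the product minimum comes to against the reactant minimum, and how the numbers differ between levels. The saddle point and the two minima that flank it were optimised at B3LYP-D3(BJ)/def2-SVP, and every other level is a single point on those geometries. The convention for the energies comes next: barriers are counted from the minimum at the reactant end of the path; unless something else is named they are given in electronic energy, in the gas phase, at B3LYP-D3(BJ)/def2-SVP.

At the level of the geometries themselves the shift has a barrier of 42.6 kcal/mol in electronic energy above the minimum at the reactant end of the path at B3LYP-D3(BJ)/def2-SVP in the gas phase. Across the step the same level yields a reaction energy in electronic energy between the minima at the two ends of the path at B3LYP-D3(BJ)/def2-SVP in the gas phase that comes to -28.2 kcal/mol.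

What comes of the same basis set when the dispersion term is left out? The calculation finds a barrier of 44.3 kcal/mol in electronic energy above the minimum at the reactant end of the path at B3LYP/def2-SVP//B3LYP-D3(BJ)/def2-SVP in the gas phase. As a shift, set against B3LYP-D3(BJ)/def2-SVP, B3LYP/def2-SVP//B3LYP-D3(BJ)/def2-SVP raises the barrier, counted from the minimum at the reactant end of the path, by 1.7 kcal/mol, both in electronic energy in the gas phase. For the two minima this level has a reaction energy in electronic energy between the minima at the two ends of the path at B3LYP/def2-SVP//B3LYP-D3(BJ)/def2-SVP in the gas phase that comes to -29.4 kcal/mol.

Next come the two levels with the triple-zeta basis set. The single points of one of them lead to a barrier of 45.1 kcal/mol in electronic energy above the minimum at the reactant end of the path at M06-2X/def2-TZVP//B3LYP-D3(BJ)/def2-SVP in the gas phase. In terms of the shift, set against B3LYP-D3(BJ)/def2-SVP, M06-2X/def2-TZVP//B3LYP-D3(BJ)/def2-SVP raises the barrier, counted from the minimum at the reactant end of the path, by 2.6 kcal/mol, both in electronic energy in the gas phase. Its energies of the two minima amount to a reaction energy in electronic energy between the minima at the two ends of the path at M06-2X/def2-TZVP//B3LYP-D3(BJ)/def2-SVP in the gas phase that comes to -31.3 kcal/mol.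

The remaining level puts the saddle point at a barrier of 45.2 kcal/mol in electronic energy above the minimum at the reactant end of the path at ωB97M-V/def2-TZVP//B3LYP-D3(BJ)/def2-SVP in the gas phase. Here, set against B3LYP-D3(BJ)/def2-SVP, ωB97M-V/def2-TZVP//B3LYP-D3(BJ)/def2-SVP raises the barrier, counted from the minimum at the reactant end of the path, by 2.6 kcal/mol, both in electronic energy in the gas phase. The product side closes the answer with a reaction energy in electronic energy between the minima at the two ends of the path at ωB97M-V/def2-TZVP//B3LYP-D3(BJ)/def2-SVP in the gas phase that comes to -32.3 kcal/mol.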